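In `C[Si](C)(C)C/[N:8]=[C:5](\C)[O:2][C:1](C)=O>>C[Si](C)(C)C[N:8]([C:1](C)=O)[C:5](C)=[O:2]`, N8 carries a trimethylsilylmethyl group and a double bond to C5. C5 bears a methyl group and O2, and O2 is joined to C1, the carbonyl carbon of an acetyl group.

As drawn, from left to right, this step is a Mumm rearrangement.

Which bonds change? N8-C1 forms and O2-C1 breaks, so the acetyl group passes from O2 to N8. C5-N8 drops to a single bond and C5-O2 rises to a double bond. On the right, N8 carries two acyl groups.

What would one expect from these structures? The forecaster expected a clearly favourable reaction energy. It reasoned that two amide-type carbonyl groups sharing one nitrogen lone pair would outweigh a weakly stabilized imidate plus an ordinary ester. The barrier was expected to depend on the geometry of the saddle point. The forecaster argued that the tight cyclic arrangement of N8, C5, O2 and C1 would give the nitrogen lone pair a poor angle of approach to C1. It reasoned that the angles at C5 and O2 would be compressed. It judged that this cost would outweigh the good nucleophile and the activated carbonyl carbon. The gas phase was expected to offer no help in separating charge.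

How high is the barrier? For the count that follows, energies are given in electronic energy at ωB97M-V/def2-TZVP//B3LYP-D3(BJ)/def2-SVP in the gas phase, unless something else is named, and a barrier is counted from the reactant at its lowest located minimum. The climb to the saddle point comes out as a barrier in electronic energy above the reactant at its lowest located minimum at ωB97M-V/def2-TZVP//B3LYP-D3(BJ)/def2-SVP in the gas phase that comes to 20.3 kcal/mol. The blind forecast of 33.0 kcal/mol for the barrier in electronic energy above the reactant at its lowest located minimum at ωB97M-V/def2-TZVP//B3LYP-D3(BJ)/def2-SVP in the gas phase came out 12.7 kcal/mol too high.

What does the kind of energy do to that figure? Zero-point energy brings a barrier in electronic energy with zero-point energy above the reactant at its lowest located minimum at ωB97M-V/def2-TZVP//B3LYP-D3(BJ)/def2-SVP in the gas phase that comes to 19.4 kcal/mol. The enthalpy scale has a barrier in enthalpy above the reactant at its lowest located minimum at ωB97M-V/def2-TZVP//B3LYP-D3(BJ)/def2-SVP in the gas phase that comes to 19.1 kcal/mol.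

The free energy of activation is the free-energy gap between saddle point and reactant that enters the rate constant of a step. The calculation has a barrier in free energy (harmonic, 1 atm) above the reactant at its lowest located minimum at ωB97M-V/def2-TZVP//B3LYP-D3(BJ)/def2-SVP in the gas phase that comes to 20.5 kcal/mol. A change of standard state brings a barrier in free energy (harmonic, 1 M) above the reactant at its lowest located minimum at ωB97M-V/def2-TZVP//B3LYP-D3(BJ)/def2-SVP in the gas phase that comes to 20.5 kcal/mol. The Grimme treatment of the low modes gives a barrier in free energy (low modes after Grimme, 1 atm) above the reactant at its lowest located minimum at ωB97M-V/def2-TZVP//B3LYP-D3(BJ)/def2-SVP in the gas phase that comes to 20.0 kcal/mol. With the standard state changed once again, the step has a barrier in free energy (low modes after Grimme, 1 M) above the reactant at its lowest located minimum at ωB97M-V/def2-TZVP//B3LYP-D3(BJ)/def2-SVP in the gas phase that comes to 20.0 kcal/mol.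

From where is the climb counted? The reactant is one molecule, so there is no complex of two partners to count from. The path itself supplies a starting point, and from there the step has a barrier in electronic energy above the minimum at the reactant end of the path at ωB97M-V/def2-TZVP//B3LYP-D3(BJ)/def2-SVP in the gas phase that comes to 20.3 kcal/mol.

Where does the step lead? The path ends with a reaction energy in electronic energy between the minima at the two ends of the path at ωB97M-V/def2-TZVP//B3LYP-D3(BJ)/def2-SVP in the gas phase that comes to -14.2 kcal/mol. The two sides have a reaction energy in electronic energy between the separate, relaxed molecules of the two sides at ωB97M-V/def2-TZVP//B3LYP-D3(BJ)/def2-SVP in the gas phase that comes to -14.2 kcal/mol. The calculation also holds a reaction energy in electronic energy between the minima at the two ends of the path at B3LYP-D3(BJ)/def2-SVP in the gas phase that comes to -16.1 kcal/mol. The blind forecast of -18.0 kcal/mol for the reaction energy in electronic energy between the separate, relaxed molecules of the two sides at ωB97M-V/def2-TZVP//B3LYP-D3(BJ)/def2-SVP in the gas phase came out 3.8 kcal/mol too low.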